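A: In `C=[C:9]1[O:8][C:6](=O)[C@@:5]1(C)C(F)(F)F>>C=[C:9]=[C:5](C)C(F)(F)F.O=[C:6]=[O:8]`, C5 carries a methyl group and a trifluoromethyl group and is bonded to the carbonyl carbon C6. C9 carries the methylene end and is bonded to the ring oxygen O8.

B: And the ring?

A: The ring of the reactant has four atoms, and it closes through a bond between C5 and C9.

B: Which bonds change?

A: C5-C6 breaks, and O8-C9 breaks. C5-C9 rises to a double bond. C6-O8 rises to a double bond as well. As drawn, from left to right, this step is a loss of carbon dioxide from a 4-alkylidene beta-lactone to an allene.

B: What would one expect from the structures alone?

A: The forecaster reasoned that opening the small ring would release energy. It thought the very stable carbon dioxide would add to that release. It judged the cumulated double bonds of the allene to be less stable than an isolated alkene, and it expected them to work against the release. It expected the step to end downhill all the same.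

B: And the barrier?

A: The forecaster reasoned that two bonds must break in one motion. It thought the trifluoromethyl group would disfavour partial positive charge at C5, and it expected that to push the barrier up. It expected the opening of the ring to pull the barrier down.

B: What does the calculation say?

A: For all that comes next, the level is ωB97M-V/def2-TZVP//B3LYP-D3(BJ)/def2-SVP in the gas phase and the energies are given in electronic energy, unless something else is named; a barrier is counted from the reactant at its lowest located minimum. How high the saddle point stands is the first question, and the calculation gives a 51.7 kcal/mol barrier in electronic energy above the reactant at its lowest located minimum at ωB97M-V/def2-TZVP//B3LYP-D3(BJ)/def2-SVP in the gas phase. The blind forecast of 40.0 kcal/mol for the barrier in electronic energy above the reactant at its lowest located minimum at ωB97M-V/def2-TZVP//B3LYP-D3(BJ)/def2-SVP in the gas phase was 11.7 kcal/mol too low.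

B: What happens on the same structures with other levels?

A: Keeping the structures of the saddle point and of the minima on both sides as B3LYP-D3(BJ)/def2-SVP gave them, the barrier in electronic energy above the reactant at its lowest located minimum in the gas phase is 48.4 kcal/mol at B3LYP-D3(BJ)/def2-SVP, 52.8 kcal/mol at M06-2X/def2-TZVP, 51.2 kcal/mol at ωB97X-D/6-311+G(d,p), 52.3 kcal/mol at ωB97X-D/def2-TZVP and 51.7 kcal/mol at ωB97M-V/def2-TZVP.

B: How far does each one move from the level of the geometry?

A: Set against B3LYP-D3(BJ)/def2-SVP, M06-2X/def2-TZVP//B3LYP-D3(BJ)/def2-SVP raises the barrier, counted from the reactant at its lowest located minimum, by 4.4 kcal/mol, both in electronic energy in the gas phase.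

B: The other two?

A: Set against B3LYP-D3(BJ)/def2-SVP, ωB97X-D/def2-TZVP//B3LYP-D3(BJ)/def2-SVP raises the barrier, counted from the reactant at its lowest located minimum, by 3.9 kcal/mol, both in electronic energy in the gas phase. Likewise, set against B3LYP-D3(BJ)/def2-SVP, ωB97X-D/6-311+G(d,p)//B3LYP-D3(BJ)/def2-SVP raises the barrier, counted from the reactant at its lowest located minimum, by 2.8 kcal/mol, both in electronic energy in the gas phase.

B: Where does the step lead?

A: The step has a reaction energy of -3.7 kcal/mol in electronic energy between the minima at the two ends of the path at ωB97M-V/def2-TZVP//B3LYP-D3(BJ)/def2-SVP in the gas phase. It also has a reaction energy of -5.4 kcal/mol in electronic energy between the minima at the two ends of the path at B3LYP-D3(BJ)/def2-SVP in the gas phase. The calculation adds a reaction energy of -0.7 kcal/mol in electronic energy between the separate, relaxed molecules of the two sides at ωB97M-V/def2-TZVP//B3LYP-D3(BJ)/def2-SVP in the gas phase. The blind forecast of -14.0 kcal/mol for the reaction energy in electronic energy between the separate, relaxed molecules of the two sides at ωB97M-V/def2-TZVP//B3LYP-D3(BJ)/def2-SVP in the gas phase was 13.3 kcal/mol too low.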